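Start at the reactant end of the path, with the ring as drawn: `N#CC[C:8]1=[C:6](Cl)[CH2:9][N:5]=[N:4][CH2:3]1`. What is there to see? Six atoms make up the ring: C8, C6, C9, N5, N4 and C3. C8 and C6 are joined by a carbon-carbon double bond, N5 and N4 by a nitrogen-nitrogen double bond. C6 bears the chlorine and C8 the cyanomethyl side chain. C9 and C3 are the two ring methylene groups, and each links the carbon-carbon double bond to one nitrogen: C9 stands between C6 and N5, C3 between C8 and N4.

The reaction as drawn is `N#CC[C:8]1=[C:6](Cl)[CH2:9][N:5]=[N:4][CH2:3]1>>N#CC[C:8]([C:6](Cl)=[CH2:9])=[CH2:3].[N:5]#[N:4]`. The step drawn here, read from left to right, is a retro-Diels-Alder loss of dinitrogen from a 3,6-dihydropyridazine to a diene.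

What must a careful reader ask of that arrow? An inventory comes ahead of everything else. Both nitrogens leave the ring as one molecule, so C9-N5 breaks and C3-N4 breaks. Nothing new is drawn between atoms that were apart. C9-C6 rises to a double bond, C8-C3 rises to a double bond, and C6-C8 drops to a single bond. The nitrogen pair appears in the drawn product as N4-N5 with a triple bond. The carbon skeleton left behind is an open chain of four carbons, C9, C6, C8 and C3, with the chlorine on C6 and the side chain on C8.

The arrow leaves three matters open. Where along the path does the transition state lie? How high is it? And do C9-N5 and C3-N4 change together or one after the other? The drawing answers none of these, so each needs a number.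

Numbers need terms, and these have to be fixed at the outset: the level is B3LYP-D3(BJ)/def2-SVP in the gas phase and the energies are given in electronic energy, unless something else is named; a barrier is counted from the minimum at the reactant end of the path. As for how a bond's progress is counted, bond orders are Wiberg bond orders in the IAO basis.

The place to look is the pair of carbon-nitrogen bonds, with the energy beside them. What do they show on the climb? 26% into the stretch of the path in which the bonds change, the electronic energy at B3LYP-D3(BJ)/def2-SVP in the gas phase stands at 10.5 kcal/mol above the minimum at the reactant end of the path; C9-N5 is 1.81 Å long (bond order 0.63), C3-N4 is 1.78 Å long (0.65).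

Is the crest here, or somewhere else on the stretch? The transition state comes at 30% of the stretch of the path in which the bonds change. Judged by how far the bond changes have come, the transition state is early.

How high is that crest, and does the answer change with the level? The path itself has a barrier in electronic energy above the minimum at the reactant end of the path at B3LYP-D3(BJ)/def2-SVP in the gas phase that comes to 10.8 kcal/mol, and beside it stands a barrier in electronic energy above the minimum at the reactant end of the path at ωB97M-V/def2-TZVP//B3LYP-D3(BJ)/def2-SVP in the gas phase that comes to 13.5 kcal/mol.

A sceptic still wants the two breaking bonds compared. Does one of them move ahead of the other at the crest? C9-N5 and C3-N4 are about equally far along at the transition state. The question then goes to the whole stretch: where does each bond reach the midpoint of its change? C9-N5 reaches half of its change at 37% of the stretch of the path in which the bonds change. C3-N4 reaches half of its change at 37% of that stretch. Along the path C9-N5 and C3-N4 change together. And in how many stages does all of this happen? Along the path the bonds change in one stage.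

There remains the far side of the crest. Look again at C9-N5 and C3-N4, and at the energy, near the close of the stretch. 98% into the stretch of the path in which the bonds change, the electronic energy at B3LYP-D3(BJ)/def2-SVP in the gas phase stands at 20.1 kcal/mol below the minimum at the reactant end of the path; C9-N5 is 2.50 Å long (bond order 0.05), C3-N4 is 2.50 Å long (0.05). The point at 98% of that stretch is not the path's end: its energy stands 11.7 kcal/mol above the minimum at the product end of the path. The step has a -31.8 kcal/mol reaction energy in electronic energy between the minima at the two ends of the path at B3LYP-D3(BJ)/def2-SVP in the gas phase. B3LYP-D3(BJ)/def2-SVP puts this step's reaction energy too high: on the same geometries ωB97M-V/def2-TZVP gives -37.0 kcal/mol.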